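Let us put the ring on the board and read it slowly. The reactant is `CC1=NCCN1`, with the labels `C[C:2]1=[N:7][CH2:6][CH2:8][NH:1]1`. It is a five-membered ring. C2 carries a methyl group and sits between the two nitrogens: it is drawn with a double bond to N7 and a single bond to N1, and N1 bears a hydrogen. The other side of the ring is made of two methylene groups, C6 on N7 and C8 on N1, joined to each other.

Now the product, `C/[C:2]([N:7]=[CH2:6])=[NH+:1]/[CH2-:8]`. The ring is gone and we have an open chain. C8-C6 breaks, and that is the only bond drawn as cut. C6 ends as a terminal methylene group, and C6-N7 rises to a double bond. C2-N7 drops to a single bond. C8 stays on N1 as a methylene end with a formal negative charge, while N1, still bearing its hydrogen, takes a formal positive charge and is drawn with a double bond to C2. No atom leaves, no hydrogen moves; everything hangs on one carbon-carbon bond opening.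

So we write our questions on the side of the board. How long is C8-C6 at the points we can look at, and how much bond is still in it there? Where on the way does the transition state lie? How high is the climb? And does the ring open in one go?

Two conventions go up beforehand. For the bonding, the charges are IAO charges and the bond orders are of Wiberg's kind, in the IAO basis. For the energies, what follows is electronic energy at B3LYP-D3(BJ)/def2-SVP in the gas phase wherever nothing else is named, with each barrier counted from the minimum at the reactant end of the path.

We start at the reactant end and keep our eyes on the two methylene carbons. In the calculation, 1% into the stretch of the path in which the bonds change, the electronic energy at B3LYP-D3(BJ)/def2-SVP in the gas phase stands at 5.9 kcal/mol above the minimum at the reactant end of the path; C8-C6 is 1.70 Å long (bond order 0.95).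

Next we want the place where the carbon-carbon bond has given up the middle of its change. Here C8-C6 reaches half of its change at 52% of the stretch of the path in which the bonds change.

From there we walk on toward the top of the profile and again ask how the two methylene carbons stand to each other and what remains between them. The computed path shows that 79% into the stretch of the path in which the bonds change, the electronic energy at B3LYP-D3(BJ)/def2-SVP in the gas phase stands at 51.7 kcal/mol above the minimum at the reactant end of the path; C8-C6 is 2.67 Å long (bond order 0.35).

Is this point the saddle itself? Indeed, the transition state lies at 79% of the stretch of the path in which the bonds change, and judged by how far the bond changes have come, the transition state is late.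

What about the shape of the whole journey, is there a stop on the way? As for that, the path runs in one stage.

What is left is the height of the climb. The path itself has a barrier in electronic energy above the minimum at the reactant end of the path at B3LYP-D3(BJ)/def2-SVP in the gas phase that comes to 51.7 kcal/mol. On the same geometries, the second treatment yields a barrier in electronic energy above the minimum at the reactant end of the path at ωB97M-V/def2-TZVP//B3LYP-D3(BJ)/def2-SVP in the gas phase that comes to 61.8 kcal/mol.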